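How high is the barrier for this copper step? The answer starts from the drawing.

`CCC(=O)N1CCOc2c(cc(-c3ccc[c:4]([Br:6])c3)cc2OC)C1.[Cu:5]<-1([N:3]2C(=[O:1])CCC2)<-[NH](C)CC[NH:2]1C>>[Cu:5]<-1([Br:6])([c:4]2cc(ccc2)-c2cc(c3OCCN(C(=O)CC)Cc3c2)OC)([N:3]2CCCC2=[O:1])<-[NH:2](CC[NH]1C)C`

The organic partner is an aryl bromide: Br6 sits on C4 of an outer benzene ring, and that ring is linked to a second benzene ring. The second ring bears a methoxy group and is fused to a seven-membered ring holding an oxygen and a nitrogen, and that nitrogen carries a propanoyl group.

The step is the cleavage of an aryl-halogen bond at a neutral copper complex, an oxidative addition. At the start Cu5 holds dimethylethylenediamine and a deprotonated pyrrolidinone. An ethylene chain joins the diamine nitrogens, each of which carries a methyl group, and with Cu5 they close a five-membered ring. The lactam ring is bonded to Cu5 through N3, its carbonyl oxygen is O1, and H2 sits on a diamine nitrogen. A neural network potential named OrbMol v2 produced energies and geometries. In the drawing Cu5-C4 and Cu5-Br6 form while C4-Br6 breaks. In the end structure Cu5 carries C4, Br6, N3 and both diamine nitrogens, while the propanoyl group, the methoxy group and the seven-membered ring appear unchanged.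

The drawing leaves several questions open. Do the partners start as separate molecules? The two drawn molecules lie together as a single complex at the start. Does the aryl halide already touch the metal? At the start the aryl halide lies beside the complex and is not bound to Cu5, so the barrier holds its whole approach. Which spin state applies? All three points were computed with paired spins, as a singlet.

Next comes the shape. How far has the carbon-bromine bond stretched at the top of the path? C4-Br6 comes to 2.24 Å at the saddle point, against 1.91 Å before the step and 2.86 Å after the step. How far along are the new bonds to the metal? Cu5-C4 is 2.05 Å at the transition state and 1.90 Å after the step, and Cu5-Br6 is 2.37 Å at the transition state and 2.30 Å after the step. Does the angle at the metal open once the saddle point is passed? The angle C4-Cu5-Br6 is 60° at the transition state and 85° after the step. Does the lactam nitrogen stay on Cu5 and shift its place beside the aryl carbon? At the saddle point Cu5-N3 is 1.99 Å, after the step 1.92 Å. The angle N3-Cu5-C4 goes from 98° at the transition state to 86° after the step. Does the amine hydrogen stay near the carbonyl oxygen throughout? The contact H2···O1 moves from 2.0 Å through 1.7 Å at the saddle to 2.1 Å.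

Now for the energies. OrbMol v2 imitates ωB97M-V/def2-TZVPD; a small network trained at this level on like steps corrected its electronic energies. The electronic energies hold no zero-point energy. Gas-phase electronic energy is meant, measured from the first minimum. The answer to the opening question is a 20.3 kcal/mol barrier. Only one starting arrangement and conformer of the partners was followed. The step ends 16.6 kcal/mol above its start. The product complex then faces a return barrier of 3.7 kcal/mol. Copper holds one nitrogen of the chelating ligand only loosely at the end of this step.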